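Which bonds have to be made and broken in `COC[C:1]([N-:3][N+:6]#[C:4]C)=[O:9]>>COC[c:1]1[n:3][n:6][c:4](C)[o:9]1`?

The step drawn here, read from left to right, is a ring closure of an N-acyl nitrile imine to a 1,3,4-oxadiazole.

One bond forms, C4-O9, and none breaks. O9 is the carbonyl oxygen on C1 and C4 is the carbon at the other end of the chain, so the new bond closes a ring.

What does the left side hold? The reactant `C[C:4]#[N+:6][N-:3][C:1](=[O:9])COC` is an open chain with two formal charges on neighbouring nitrogens, minus on N3 and plus on N6.

What does the right side hold? The product `COCc1nnc(C)o1` is a five-membered ring of two carbons, two nitrogens and one oxygen, and it carries no formal charge.

Which drawn bonds change their order? With the ring written in localised bonds, C1-O9, the carbonyl double bond, drops to a single bond. N3-C1, a single bond on the left, rises to a double bond. C4-N6 drops from a triple bond to a double bond.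

What sits at the reacting atoms? C1 carries the methoxymethyl group and C4 carries the methyl group.

For both reaction energies the reactant side's energy is taken off the product side's: a difference between the reactant and the product, each at its lowest located minimum; in this class one molecule becomes another; the level is B3LYP-D3(BJ)/def2-SVP in the gas phase, for geometries and harmonic frequencies too.

A correction of +2.0 kcal/mol leads from this step's reaction energy of -31.5 kcal/mol in electronic energy to -29.5 kcal/mol with zero-point energy.

The correction is a change in zero-point energy, the energy that every vibration keeps even at absolute zero: no molecule is gained or lost here, so the correction reflects stiffer or softer vibrations, not more or fewer of them.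

Whatever the class, over 14,077 computed steps in which one molecule becomes another, the largest with 26 non-hydrogen atoms, 0.0 kcal/mol is the median correction, and from -0.9 kcal/mol to +1.8 kcal/mol lie four in five; a step of an unknown class can go by its electronic reaction energy alone, give or take 1.8 kcal/mol.

The 134 steps counted for this class have their median correction at +1.6 kcal/mol, and four in five of the corrections lie between +1.5 kcal/mol and +1.9 kcal/mol; the step told here stands over that range.

For a further step of the class: add 1.6 kcal/mol to its electronic reaction energy to obtain the one with zero-point energy; margin 0.3 kcal/mol, as far as that range reaches from the median; what the margin covers is the correction's spread, not the error of a reaction energy.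

On this step the coarser rule adds nothing: -31.5 kcal/mol against -29.5 kcal/mol computed, 2.0 kcal/mol apart, outside the coarser rule's margin of 1.8 kcal/mol.

The class's rule yields -31.5 kcal/mol plus 1.6 kcal/mol, that is -29.9 kcal/mol, and leaves 0.4 kcal/mol to the computed -29.5 kcal/mol: outside the class's margin of 0.3 kcal/mol; on this step the class's rule is the closer of the two. B3LYP-D3(BJ)/def2-SVP puts this step's electronic reaction energy too high: on the same geometries ωB97M-V/def2-TZVP gives -40.4 kcal/mol.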